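`F[C:9]([CH:3]=[CH2:7])=[CH2:4].CN1C(=O)[CH:1]=[CH:2]C1=O`

Look at the ring of atoms in which the bonds change: C1, C2, C4, C9, C3 and C7. At the saddle point these reacting atoms close a ring of six, and the shape there is exo. Where do the atoms come from? Four of them belong to the diene `F[C:9]([CH:3]=[CH2:7])=[CH2:4]`, whose carbon C9 carries the fluorine. The other two, C1 and C2, are the ring alkene carbons of the imide `CN1C(=O)[CH:1]=[CH:2]C1=O`, each standing next to a carbonyl group.

Now read the product, `CN1C(=O)[C@@H:1]2[CH2:7][CH:3]=[C:9](F)[CH2:4][C@@H:2]2C1=O`, against these two. C7-C1 forms, and C4-C2 forms. C7-C3 drops to a single bond, C9-C4 drops to a single bond, and C1-C2 drops to a single bond. C3-C9 rises to a double bond, and the fluorine stays on C9. You can read all of that from the drawings.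

What the drawings leave open is the energy. How high is the saddle point above the two molecules? And how does the answer depend on the level you ask? The saddle point and the minima on both sides were optimised at B3LYP-D3(BJ)/def2-SVP; every other level named below is a single point on those geometries. A convention before any number: barriers are counted from the separated molecules; unless something else is named they are given in electronic energy, in the gas phase, at B3LYP-D3(BJ)/def2-SVP.

Start with the geometry's own level. The climb to the saddle point comes out as a barrier of 9.9 kcal/mol in electronic energy above the separated molecules at B3LYP-D3(BJ)/def2-SVP in the gas phase. For the whole step the same level finds a reaction energy in electronic energy between the separate, relaxed molecules of the two sides at B3LYP-D3(BJ)/def2-SVP in the gas phase that comes to -47.2 kcal/mol.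

Next, take the level whose name lacks the dispersion term. Here you get a barrier of 19.6 kcal/mol in electronic energy above the separated molecules at B3LYP/def2-SVP//B3LYP-D3(BJ)/def2-SVP in the gas phase. Which way is the shift, and by how much? Set against B3LYP-D3(BJ)/def2-SVP, B3LYP/def2-SVP//B3LYP-D3(BJ)/def2-SVP raises the barrier, counted from the separated molecules, by 9.7 kcal/mol, both in electronic energy in the gas phase. For the reaction as a whole this level yields a reaction energy in electronic energy between the separate, relaxed molecules of the two sides at B3LYP/def2-SVP//B3LYP-D3(BJ)/def2-SVP in the gas phase that comes to -39.2 kcal/mol.

Now the third level, different in name on both sides of the slash. The single points lead to a barrier of 10.3 kcal/mol in electronic energy above the separated molecules at PBE0-D3(BJ)/def2-TZVP//B3LYP-D3(BJ)/def2-SVP in the gas phase. Alongside it stands a reaction energy in electronic energy between the separate, relaxed molecules of the two sides at PBE0-D3(BJ)/def2-TZVP//B3LYP-D3(BJ)/def2-SVP in the gas phase that comes to -51.3 kcal/mol. And the shift of the barrier? Set against B3LYP-D3(BJ)/def2-SVP, PBE0-D3(BJ)/def2-TZVP//B3LYP-D3(BJ)/def2-SVP moves the barrier, counted from the separated molecules, by 0.4 kcal/mol, which counts as about the same, both in electronic energy in the gas phase.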